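On seeing the structures, the forecaster thought of an exchange that would pass through a cycle of four atoms. The reaction as drawn is `C=[C:8](C)[NH:1]N.C/[N:9]=[CH:5]\N>>C=[C:8](C)[N:9](C)[C@H:5](N)[NH:1]N`. Partner A is `C/[N:9]=[CH:5]\N`, which bears C5 and N9, and partner B is `C=[C:8](C)[NH:1]N`, which bears N1 and C8. In partner A, C5 carries an amino group and a double bond to N9, and N9 carries a methyl group. In partner B, N1 carries a terminal amino group and is bonded to C8, and C8 carries a methyl group and a methylene end. In the drawn product, C5 is bonded to N1, to N9 and to its amino group, while N9 is bonded to C5, to C8 and to its methyl group. Comparing the two sides of the drawing, C5-N1 and N9-C8 are new bonds, N1-C8 breaks and C5-N9 drops to a single bond. These changes involve the atoms C5, N1, C8 and N9, and the transition state has them in a ring of four atoms.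

The forecaster pictured this ring as puckered. The forecaster reasoned that a cycle of this size would be geometrically awkward. It argued that the orbitals could not overlap so as to keep both new bonds bonding throughout. The substituents were expected to help only a little. The amino group on N1 should raise the energy of the lone pair there, and N1 should then be a reasonable nucleophile toward C5. The amino group on C5 was expected to donate into the double bond and to leave C5 less electrophilic. Breaking the conjugation across partner A was thought to cost energy. The N1-C8 bond should be weakened somewhat as the alkene is freed. N9 with its methyl group should be a decent nucleophile toward C8 once that bond loosens. The forecaster concluded that the barrier should stand above those of typical polar additions. The forecaster judged that the product would bring no strong gain in energy over the reactants. It inferred that the transition state should sit midway along the path. The forecaster expected the C5-N1 bond to be somewhat shorter there than the N1-C8 bond.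

The calculated path can be read in the order of geometry, bond orders, charges and energies. The geometry opens with the bond between C5 and N1. The reference for this bond is C5-N1 at 1.46 Å at the product end of the path, and the calculation has C5-N1 at 1.58 Å at the transition state. The forecast of 1.85 Å for C5-N1 is 0.27 Å longer than the calculated value. N1-C8 is the bond that breaks. Its course runs from N1-C8 at 1.38 Å at the reactant end of the path to N1-C8 at 1.56 Å at the transition state. On this length, the forecast of 1.95 Å for N1-C8 is 0.39 Å longer than the calculated value. The ring is closed by the bond between N9 and C8. The optimised geometry carries N9-C8 at 1.92 Å, against N9-C8 at 1.42 Å at the product end of the path.

A second description is available beside the lengths, and the charges are IAO charges and the bond orders are of Wiberg's kind, in the IAO basis, at B3LYP-D3(BJ)/def2-SVP. The calculation assigns C5-N1 with a bond order of 0.79 at the transition state, N9-C8 with a bond order of 0.45 and N1-C8 with a bond order of 0.81. The bond between C5 and N9 appears as C5-N9 with a bond order of 1.08. Expressed as progress, C5-N1 has covered 79% of the way to its product bond order. The same measure says that N9-C8 has covered 42% of the way to its product bond order, and N1-C8 has covered 30% of the way to its product bond order. The three forming and breaking bonds have made 50% of their change in bond order on average, with a synchronicity of 0.71 at the transition state. The blind forecast that the transition state would be central holds: this is a central transition state. At N1 the two bonds can be compared directly: C5-N1 is further along than N1-C8 at the transition state. Across the ring, along the path C5-N1 changes before N9-C8.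

The charges complete this account. Partner A has taken up 0.15 e of charge at the transition state, and partner B has given up 0.15 e of charge at the transition state. Within partner A the calculation has a charge of -0.35 e on N9 at the reactant end of the path and a charge of -0.47 e on N9 at the transition state. The neighbouring atom appears with a charge of 0.13 e on C5 at the reactant end of the path and a charge of 0.20 e on C5 at the transition state. Within partner B the corresponding pair is a charge of -0.23 e on N1 at the reactant end of the path and a charge of -0.03 e on N1 at the transition state. The atom that changes its partner appears with a charge of 0.13 e on C8 at the reactant end of the path and a charge of 0.16 e on C8 at the transition state.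

That leaves the energy of the step. Unless something else is named, an energy here is an electronic energy at ωB97M-V/def2-TZVP on geometries from B3LYP-D3(BJ)/def2-SVP in the gas phase, and a barrier is counted from the complex of the two partners. The overall change comes out as a reaction energy in electronic energy between the minima at the two ends of the path at ωB97M-V/def2-TZVP//B3LYP-D3(BJ)/def2-SVP in the gas phase that comes to 4.8 kcal/mol. The cost of deforming the two molecules is the next item. The electronic distortion energy of partner A at B3LYP-D3(BJ)/def2-SVP in the gas phase, 39.7 kcal/mol, is larger than that of partner B, 25.2 kcal/mol. Set against this is an electronic interaction energy of -11.7 kcal/mol between the two distorted partners at the transition state at B3LYP-D3(BJ)/def2-SVP in the gas phase. The 39.7 kcal/mol of electronic energy to distort partner A, the 25.2 kcal/mol of electronic energy to distort partner B and the electronic interaction energy of -11.7 kcal/mol between them add up to the barrier of 53.2 kcal/mol in electronic energy above the separated molecules at B3LYP-D3(BJ)/def2-SVP in the gas phase. The step itself comes with a barrier in electronic energy above the complex of the two partners at ωB97M-V/def2-TZVP//B3LYP-D3(BJ)/def2-SVP in the gas phase that comes to 60.1 kcal/mol. The blind forecast of 42.0 kcal/mol for the barrier in electronic energy above the complex of the two partners at ωB97M-V/def2-TZVP//B3LYP-D3(BJ)/def2-SVP in the gas phase lies 18.1 kcal/mol under the calculated value.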